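I begin with the ring of the reacting atoms at the saddle point, six atoms in all, and the reaction that carries it is `C[CH2:5]/[N:1]=[CH:7]/N.N[CH:2]=[CH2:4]>>C/[CH:5]=[N:1]\[CH:7](N)[CH:2](N)[CH3:4]`. I walk the ring by its labels: C5, N1, C7, C2, C4, H5, and back to C5. On the left, C5 carries H5, N1 is double-bonded to C7, and C2 is double-bonded to C4. On the right, C7-C2 is a new bond and C4-H5 is a new bond. C5-H5 breaks. C5-N1 rises to a double bond. C7-N1 drops to a single bond, and C2-C4 drops to a single bond. So a hydrogen passes from one molecule to the other, and the two molecules become one.

My structures come from B3LYP-D3(BJ)/def2-SVP in the gas phase: the saddle point and the minima on both sides were optimised there. Every other level is a single point on those structures.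

I have my questions. How high is the barrier at the level of the structures? What does B3LYP/def2-SVP give for this saddle point? What does M06-2X/def2-TZVP give? What does the dispersion term do?

I fix my terms now: the level is B3LYP-D3(BJ)/def2-SVP in the gas phase and the energies are given in electronic energy, unless something else is named; a barrier is counted from the separated molecules. The calculation gives a barrier in electronic energy above the separated molecules at B3LYP-D3(BJ)/def2-SVP in the gas phase that comes to 35.5 kcal/mol. I keep the basis set and take the dispersion term away. That single point yields a barrier in electronic energy above the separated molecules at B3LYP/def2-SVP//B3LYP-D3(BJ)/def2-SVP in the gas phase that comes to 43.2 kcal/mol. Now I change functional and basis set in one move. This single point yields a barrier in electronic energy above the separated molecules at M06-2X/def2-TZVP//B3LYP-D3(BJ)/def2-SVP in the gas phase that comes to 43.5 kcal/mol.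

I have the barriers. Now I turn to the shifts against the level of the structures, in the same order. The dispersion term comes first. At B3LYP-D3(BJ)/def2-SVP, in electronic energy, the D3(BJ) dispersion term lowers the barrier, counted from the separated molecules, by 7.7 kcal/mol. The last question is the move to the other level. In electronic energy in the gas phase, the change from B3LYP-D3(BJ)/def2-SVP to M06-2X/def2-TZVP//B3LYP-D3(BJ)/def2-SVP raises the barrier, counted from the separated molecules, by 8.0 kcal/mol.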